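The phenyl member is `CC(=O)[C@@H:8]([O:3][C:2](C)=[O:1])[CH2:7]c1ccccc1>>C[C:2]([OH:1])=[O:3].CC(=O)/[CH:8]=[CH:7]/c1ccccc1`, and the isopropyl member is `CC(=O)[C@@H:8]([O:3][C:2](C)=[O:1])[CH2:7]C(C)C>>C[C:2]([OH:1])=[O:3].CC(=O)/[CH:8]=[CH:7]/C(C)C`. Taken from left to right as drawn, each of the two reactions is an ester pyrolysis (syn elimination of an acid from a carboxylic or carbonic ester).

The phenyl member and the isopropyl member share one frame of reacting atoms, and each has a single molecule on the left-hand side and two on the right-hand side. The left-hand molecule is an acetate ester of a ketone: C8 bears the acetyl group of the ketone and the ester oxygen O3, O3 is joined to the carbonyl carbon C2, C2 carries the carbonyl oxygen O1, and the neighbouring carbon C7 holds H7. On the right-hand side stand acetic acid and an unsaturated ketone. New on the right-hand side is H7-O1, which forms in both members. H7-C7 breaks and C8-O3 breaks. C7-C8 rises to a double bond, O3-C2 rises to a double bond, and C2-O1 drops to a single bond. In the acid, O3 is thus the carbonyl oxygen and O1 the hydroxyl oxygen.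

The one group that is changed stands on C7. In the phenyl member it is a phenyl ring, bonded to C7 through a ring carbon; in the isopropyl member it is an isopropyl group, bonded to C7 through its central carbon. On the left-hand side the group shares C7 with H7, next to C8. On the right-hand side it stands on C7 at one end of the new double bond, in the unsaturated ketone, and the acetic acid holds no part of it.

Lower means further towards the negative; at 1.0 kcal/mol or less apart, two reaction energies are too close to call; the same structures, optimised at B3LYP-D3(BJ)/def2-SVP, are used for both kinds of energy, and the harmonic frequencies come from that level; what is compared throughout is the reaction energy at B3LYP-D3(BJ)/def2-SVP in the gas phase; right-hand side less left-hand side, taken between the separate, relaxed molecules of the two sides: that is either member's reaction energy; in the zero-point-corrected energy each molecule's electronic energy is raised by the zero-point energy of its harmonic vibrations.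

Taken in electronic energy, the reaction energy is 14.4 kcal/mol in the phenyl member's case and 17.2 kcal/mol in the isopropyl member's: a difference of 2.8 kcal/mol, and the phenyl member lies lower.

For the reaction energy in the zero-point-corrected energy the calculation returns 12.0 kcal/mol for the phenyl member and 14.7 kcal/mol for the isopropyl member: the phenyl member is lower in reaction energy by 2.7 kcal/mol.

The difference, the isopropyl member's reaction energy less the phenyl member's, is itself a reaction energy: that of a formal exchange, the isopropyl member's reaction run forwards and the phenyl member's run backwards.

The phenyl member's reaction energy shifts by -2.4 kcal/mol between electronic energy and the zero-point-corrected energy; the isopropyl member's shifts by -2.5 kcal/mol; that takes the difference from +2.8 kcal/mol to +2.7 kcal/mol: a change of 0.1 kcal/mol.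

For 204 counted pairs from 220 reactions of the class, this change of the kind of energy shifts a reaction energy by 2.9 kcal/mol and the difference within a pair by 0.2 kcal/mol, median sizes; in eight pairs out of ten the difference changes by at most 0.4 kcal/mol; for the 128 pairs that can be ranked in electronic energy, the ranking in the zero-point-corrected energy is the same in 124, reversed in none and too close to call in 4; the pairs counted for the class include this pair.

On a further pair from this class, the difference in electronic energy is kept as the estimate in the zero-point-corrected energy, with 0.4 kcal/mol either way covering eight cases out of ten; the ranking is kept in 124 of 128 ranked pairs; a difference changes by 0.2 kcal/mol in the median, a reaction energy on its own shifts by 2.9 kcal/mol: at least twice as much; the accuracy of the harmonic treatment is not what these counts test.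

Carried over unchanged, this pair's difference would be off by 0.1 kcal/mol, within the 0.4 kcal/mol allowed; and the phenyl member keeps the lower reaction energy from electronic energy to the zero-point-corrected energy.

How often such an estimate holds was counted on some computed cases of the class; for further cases it may hold less often.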